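What sits on the reacting atoms in `CC(C)(C)[C:5]1=[CH:2][C@:10]2(Cl)[C:3](=O)[O:1][C@H:9]1[CH:4]=[CH:11]2>>O=[C:3]=[O:1].CC(C)(C)[c:5]1[cH:9][cH:4][cH:11][c:10](Cl)[cH:2]1`? The reactant is a bicycle with two bridgehead carbons, C9 and C10, joined by three bridges of two atoms each. C10 bears the chlorine and C9 bears a hydrogen. The first bridge is C5 and C2, joined by a double bond; C5 carries the tert-butyl group and stands next to C9, while C2 carries a hydrogen and stands next to C10. The second bridge is C4 and C11, also joined by a double bond, with a hydrogen on each. The third bridge is a lactone: the carbonyl carbon C3 is bound to C10, and the ring oxygen O1 is bound to C3 and C9.

Which bonds have to go? The small product is carbon dioxide, and it holds C3, its carbonyl oxygen and O1, so the whole lactone bridge leaves. Two bonds tie that bridge to the rest: C10-C3 and C9-O1. Both break in this step, and no new bond forms between atoms that were apart.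

What stays behind? The atoms C5, C2, C10, C11, C4 and C9 already form a carbon ring of six atoms in the reactant, and this ring carries the two drawn double bonds. With the bridge gone, this ring is the ring of `CC(C)(C)[c:5]1[cH:9][cH:4][cH:11][c:10](Cl)[cH:2]1`. C9 keeps its hydrogen and C10 keeps its chlorine, and each now has two ring neighbours. The tert-butyl group on C5 and the chlorine on C10 have C2 between them.

How high is the barrier to this step?

No structure was relaxed in a solvent: each number there rests on single points at the gas-phase geometries and is set against the gas phase; energies are electronic, at B3LYP-D3(BJ)/def2-SVP, the barrier counted from the minimum at the reactant end of the path; 0.5 kcal/mol or less counts as about the same. The calculation finds a barrier of 14.6 kcal/mol in the gas phase for this step. In acetonitrile the conductor-like model lowers the barrier by 0.7 kcal/mol and SMD lowers it by 0.5 kcal/mol: the second counts as about the same as in the gas phase. In toluene the conductor-like model lowers the barrier by 0.4 kcal/mol and SMD lowers it by 0.2 kcal/mol: both count as about the same as in the gas phase. In the conductor-like model the barrier comes out about the same in acetonitrile and in toluene: 0.3 kcal/mol apart.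

What do the charges at the reacting atoms show?

The charges are IAO charges. The labelled atoms are the ring carbons C2, C4, C5, C9, C10 and C11, the carbonyl carbon C3 and the bridge oxygen O1; at them C10-C3 and C9-O1 break, C10-C11, C10-C2, C4-C9 and C9-C5 gain double-bond character, C11-C4 and C2-C5 pass from drawn double bonds into the ring of the product, and O1-C3 rises to a double bond. The labelled atoms bear about as much charge, whatever its sign, at the transition state as at the reactant end of the path. Take 100 steps computed alike whose labelled atoms bear about as much charge, signs aside, at the transition state: acetonitrile in the conductor-like model lowers the barrier in 51 of them, leaves it about the same in 33 and raises it in 16; this step is among the 51 with the lower barrier; in SMD acetonitrile leaves this step's barrier about the same.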